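One swap between the two structures: a 3-methoxyphenyl group in one member, an isopropyl group in the other, on the same ring carbon. The 3-methoxyphenyl member runs as drawn: `COc1cccc(-c2cc3[c:5]([C:9](=[O:10])[O-:4])[n:7][o:8][c:2]3cc2F)c1>>COc1cccc(-c2cc([C:5]#[N:7])[c:2]([O-:8])cc2F)c1.[C:9](=[O:10])=[O:4]`. The isopropyl reactant carries the same labels: `CC(C)c1cc2[c:5]([C:9](=[O:10])[O-:4])[n:7][o:8][c:2]2cc1F`.

That ring carbon stands across the six-membered ring from C2, with the fluorine-bearing carbon beside it. The five-membered ring holds C5, N7, O8, C2 and the ring-fusion carbon between C5 and C2. C9-C5 breaks and carbon dioxide leaves. In the same step N7-O8 breaks and that ring opens. C5 and N7 end up as the cyano group, and O8 as the negatively charged oxygen on C2. The varied group therefore stands on no atom that changes a bond, and next to none.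

What does a swap at that position do to the barrier? At the transition state, which breaking bond has come further in each member? Do the charges on the reacting atoms differ? Where does each step end?

Energies are needed from here on: unless something else is named, barriers are counted from the reactant at its lowest located minimum and given in electronic energy, in a conductor-like polarizable continuum model of acetonitrile, at ωB97M-V/def2-TZVP//B3LYP-D3(BJ)/ma-def2-SVP (with p functions on hydrogen); the geometries were optimised in that medium too. For this swap, from the 3-methoxyphenyl member to the isopropyl member the barrier in electronic energy above the reactant at its lowest located minimum at ωB97M-V/def2-TZVP//B3LYP-D3(BJ)/ma-def2-SVP (with p functions on hydrogen) in a conductor-like polarizable continuum model of acetonitrile goes up by 1.2 kcal/mol, from 26.6 kcal/mol to 27.8 kcal/mol.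

O8 hangs on C2, across the ring from the group. The next bond to ask about is N7-O8, then C9-C5. The bond orders are of Wiberg's kind, in the IAO basis and the charges are IAO charges, at B3LYP-D3(BJ)/ma-def2-SVP (with p functions on hydrogen). At the transition state of the 3-methoxyphenyl member, N7-O8 is further along than C9-C5. Turning to the other member, at the transition state of the isopropyl member, N7-O8 is further along than C9-C5. As for the position along the path, the transition state is central in both members.

Setting the two saddle points side by side, the two members are about the same in the mean share of their change in bond order that the two breaking bonds have made, the charge on C9, the charge on C5, the charge on N7, the charge on O8 and the synchronicity, all at the transition state.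

Then the far end of the path, with the cyano product and carbon dioxide apart: the reaction energy in electronic energy between the separate, relaxed molecules of the two sides at ωB97M-V/def2-TZVP//B3LYP-D3(BJ)/ma-def2-SVP (with p functions on hydrogen) in a conductor-like polarizable continuum model of acetonitrile for the 3-methoxyphenyl member, -25.6 kcal/mol, is lower than that for the isopropyl member, -24.0 kcal/mol.

On the question of level, the barrier in electronic energy above the reactant at its lowest located minimum at B3LYP-D3(BJ)/ma-def2-SVP (with p functions on hydrogen) in a conductor-like polarizable continuum model of acetonitrile for the 3-methoxyphenyl member, 18.9 kcal/mol, is lower than that for the isopropyl member, 20.0 kcal/mol.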